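Read as drawn, the diene `C/[CH:4]=[CH:7]/[CH:9]=[CH:6]/C#N` carries a methyl group on C4 and a cyano group on C6, the two ends of its four-carbon chain, while C7 and C9 in the middle bear only hydrogen. The alkyne `N#C[C:2]#[C:8]C#N` has a cyano group on each of its reacting carbons, C2 and C8. In the product `C[C@@H:4]1[CH:7]=[CH:9][C@H:6](C#N)[C:8](C#N)=[C:2]1C#N` a six-membered ring has closed. C4-C2 forms and C6-C8 forms, so the methyl-bearing carbon ends up next to one cyano-substituted ring carbon, and the cyano-bearing C6 next to the other. Within the diene, C4-C7 drops to a single bond and C9-C6 drops to a single bond, whereas C7-C9 rises to a double bond. The alkyne bond C2-C8 is triple on the left of the equation and double on the right. At the saddle point the reacting atoms form a ring of six atoms.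

The structures give the connectivity and nothing about the cost. How high is the barrier, and how does the number depend on the level at which it is evaluated? The convention comes before any value: unless something else is named, an energy here is an electronic energy at B3LYP-D3(BJ)/def2-SVP in the gas phase, and a barrier is counted from the separated molecules. The saddle point and the minima on both sides were optimised at that level, and every other level discussed here enters as a single point on those structures.

For the step as optimised, the calculation gives a barrier in electronic energy above the separated molecules at B3LYP-D3(BJ)/def2-SVP in the gas phase that comes to 15.1 kcal/mol. The accompanying value for the overall change is a reaction energy in electronic energy between the separate, relaxed molecules of the two sides at B3LYP-D3(BJ)/def2-SVP in the gas phase that comes to -53.4 kcal/mol.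

What does the dispersion term contribute? With that term left out, the result is a barrier in electronic energy above the separated molecules at B3LYP/def2-SVP//B3LYP-D3(BJ)/def2-SVP in the gas phase that comes to 25.9 kcal/mol. Stated as a difference, at B3LYP-D3(BJ)/def2-SVP, in electronic energy, the D3(BJ) dispersion term lowers the barrier, counted from the separated molecules, by 10.8 kcal/mol.

Next comes the other basis set under the same name. Here, going from B3LYP-D3(BJ)/def2-SVP to B3LYP-D3(BJ)/def2-TZVP//B3LYP-D3(BJ)/def2-SVP, in electronic energy in the gas phase, raises the barrier, counted from the separated molecules, by 2.2 kcal/mol. The reaction energy is then a reaction energy in electronic energy between the separate, relaxed molecules of the two sides at B3LYP-D3(BJ)/def2-TZVP//B3LYP-D3(BJ)/def2-SVP in the gas phase that comes to -48.2 kcal/mol.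

Three further levels remain. For the first of them, going from B3LYP-D3(BJ)/def2-SVP to PBE0-D3(BJ)/def2-TZVP//B3LYP-D3(BJ)/def2-SVP, in electronic energy in the gas phase, moves the barrier, counted from the separated molecules, by 0.0 kcal/mol, which counts as about the same. For the second, going from B3LYP-D3(BJ)/def2-SVP to ωB97X-D/6-311+G(d,p)//B3LYP-D3(BJ)/def2-SVP, in electronic energy in the gas phase, raises the barrier, counted from the separated molecules, by 5.3 kcal/mol. For the third, going from B3LYP-D3(BJ)/def2-SVP to M06-2X/6-31G(d)//B3LYP-D3(BJ)/def2-SVP, in electronic energy in the gas phase, raises the barrier, counted from the separated molecules, by 2.2 kcal/mol.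

How do all six values for this one saddle point stand side by side? In full, with the saddle point and the minima on both sides kept as optimised at B3LYP-D3(BJ)/def2-SVP, the barrier in electronic energy above the separated molecules in the gas phase comes to 15.1 kcal/mol at B3LYP-D3(BJ)/def2-SVP, 25.9 kcal/mol at B3LYP/def2-SVP, 17.4 kcal/mol at B3LYP-D3(BJ)/def2-TZVP, 17.3 kcal/mol at M06-2X/6-31G(d), 15.2 kcal/mol at PBE0-D3(BJ)/def2-TZVP and 20.4 kcal/mol at ωB97X-D/6-311+G(d,p). Outside that comparison, ωB97M-V/def2-TZVP, which benchmarks usually find more accurate, gives this step a barrier of 19.9 kcal/mol and a reaction energy of -60.0 kcal/mol on the same geometries.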